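Bonds to track in `COC(=O)C[N+:8](=[CH2:5])[O-:6].FC(F)(F)C[C:7]#[CH:4]>>COC(=O)C[N:8]1[CH2:5][C:7](CC(F)(F)F)=[CH:4][O:6]1`: C5-C7 and O6-C4 are the two that form. On the nitrone side, C5-N8 drops to a single bond. On the alkyne side, C7-C4 is a triple bond on the left and stands as a double bond on the right. C5 is the methylene end of the nitrone, bonded to N8, which also carries O6 and the side chain with the ester group. C7 is the inner alkyne carbon, carrying the methylene next to the trifluoromethyl group, and C4 is the terminal carbon. The product ring, as drawn, holds five atoms: N8, C5, C7, C4 and O6.

As drawn, from left to right, this step is a 1,3-dipolar cycloaddition of a nitrone to an alkyne.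

At the saddle point the reacting atoms form a ring of five atoms. That saddle point and the minima on both sides were optimised at B3LYP-D3(BJ)/def2-SVP, and every other level here is a single point on those geometries. Questions for later me: what does each of those levels do to the barrier, and by how much? How high is the barrier at each one? What is the reaction energy at each?

A note for all the energies: what follows is electronic energy at B3LYP-D3(BJ)/def2-SVP in the gas phase wherever nothing else is named, with each barrier counted from the separated molecules.

Shifts go down first, one level at a time. Start with the other functional on the small basis set: set against B3LYP-D3(BJ)/def2-SVP, M06-2X/6-31G(d)//B3LYP-D3(BJ)/def2-SVP raises the barrier, counted from the separated molecules, by 2.1 kcal/mol, both in electronic energy in the gas phase. Now the basis set changes and the functional stays: set against B3LYP-D3(BJ)/def2-SVP, M06-2X/def2-TZVP//B3LYP-D3(BJ)/def2-SVP raises the barrier, counted from the separated molecules, by 7.7 kcal/mol, both in electronic energy in the gas phase. Last, a different functional on that same basis set: set against B3LYP-D3(BJ)/def2-SVP, ωB97X-D/def2-TZVP//B3LYP-D3(BJ)/def2-SVP raises the barrier, counted from the separated molecules, by 9.1 kcal/mol, both in electronic energy in the gas phase.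

As for the height of the barrier itself, keeping the structures of the saddle point and of the minima on both sides as B3LYP-D3(BJ)/def2-SVP gave them, the barrier in electronic energy above the separated molecules in the gas phase is 2.8 kcal/mol at B3LYP-D3(BJ)/def2-SVP, 4.9 kcal/mol at M06-2X/6-31G(d), 10.5 kcal/mol at M06-2X/def2-TZVP and 11.9 kcal/mol at ωB97X-D/def2-TZVP.

Now the far end of the path, the product against the starting molecules. For the whole step, the calculation gives a -56.3 kcal/mol reaction energy at B3LYP-D3(BJ)/def2-SVP in the gas phase, in electronic energy, between the separate, relaxed molecules of the two sides. Beside it in my notes goes a -61.9 kcal/mol reaction energy at M06-2X/6-31G(d)//B3LYP-D3(BJ)/def2-SVP in the gas phase, in electronic energy, between the separate, relaxed molecules of the two sides. Then come a -51.9 kcal/mol reaction energy at M06-2X/def2-TZVP//B3LYP-D3(BJ)/def2-SVP in the gas phase, in electronic energy, between the separate, relaxed molecules of the two sides and a -51.8 kcal/mol reaction energy at ωB97X-D/def2-TZVP//B3LYP-D3(BJ)/def2-SVP in the gas phase, in electronic energy, between the separate, relaxed molecules of the two sides.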